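`CO[C:1](C)=[C:8]=O.COCC[CH:6]=[O:5]`

A methoxy group and a methyl group sit on C1, the ketene carbon next to C8, while a hydrogen and a chain of two methylene units ending in a methoxy group sit on C6, the carbonyl carbon of the aldehyde: `CO[C:1](C)=[C:8]=O.COCC[CH:6]=[O:5]>>COCC[C@H:6]1[C@@:1](C)(OC)[C:8](=O)[O:5]1`. As drawn, from left to right, this step is a [2+2] cycloaddition of a ketene with a carbonyl compound to a beta-lactone. The left side holds two molecules: the ketene, in which C1 is doubly bonded to C8 and C8 is doubly bonded to an unlabelled oxygen, and the aldehyde, in which C6 is doubly bonded to O5. The right side holds one molecule, a lactone with a four-membered ring. Two bonds are new on the product side: C1-C6 forms between the substituted ketene carbon and the aldehyde carbon, and C8-O5 closes the ring between the central ketene carbon and the aldehyde oxygen. C1-C8 drops to a single bond, and C6-O5 drops to a single bond. Neither pair of atoms parts. In the product, C8 is the carbonyl carbon of the lactone. C1 and C6 each bear four different groups, and each is drawn as a stereocentre with a defined configuration. All energies are electronic energies in the gas phase; the two levels differ in how the energy is computed, not in the structures: the geometries are those of B3LYP-D3(BJ)/def2-SVP; a reaction energy is the difference between the separate, relaxed molecules of the two sides. From B3LYP/def2-SVP to B3LYP-D3(BJ)/def2-SVP this step's reaction energy goes from -37.4 kcal/mol to -43.6 kcal/mol: the reaction energy shifts by -6.2 kcal/mol. Over 383 counted steps of this class, the median shift is -5.6 kcal/mol, with eight of ten between -7.2 kcal/mol and -4.3 kcal/mol; this step is among those counted and lies inside that span. Given a further step of the class, take 5.6 kcal/mol off the value at B3LYP/def2-SVP, and the result estimates that step's reaction energy at B3LYP-D3(BJ)/def2-SVP; 1.6 kcal/mol is the margin, that span's farthest reach from its median; the margin tells how well the one level can stand in for the other in this class, not how accurate either is. On this step: -37.4 kcal/mol less 5.6 kcal/mol gives -43.0 kcal/mol; the calculation at B3LYP-D3(BJ)/def2-SVP has -43.6 kcal/mol; the difference, 0.6 kcal/mol, is inside the margin.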